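Which bonds have to be made and broken in `CO[C@@H]1[C@@H]([N+](=O)[O-])[C@:3]2(C)[N:5]=[N:2][C@H:9]1[N:6]=[N:1]2>>CO[C@@H]1[C@@H]([N+](=O)[O-])[C:3](C)=[N:5][N:2]=[CH:9]1.[N:6]#[N:1]`?

The step drawn here, read from left to right, is a retro-Diels-Alder loss of dinitrogen from the bicyclic adduct of an azine and an alkene.

Two bonds break, C3-N1 and N6-C9, and no pair of atoms that stands apart in the reactant is joined in the products.

What does the reactant look like? Its two bridgehead atoms are C3 and C9, and three bridges of two atoms each run between them. One bridge is the doubly bonded pair N5 and N2, with N5 on C3 and N2 on C9. A second is the doubly bonded pair N1 and N6, with N1 on C3 and N6 on C9. The third is a pair of singly bonded carbons.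

What sits at the two carbons that lose a nitrogen? C3 carries a methyl group and C9 a hydrogen. The bridge carbon next to C3 bears the nitro group, and the one next to C9 bears the methoxy group.

What do the products look like? N1 and N6 end up as dinitrogen, `[N:6]#[N:1]`, and N1-N6 rises to a triple bond. The other product, `CO[C@H]1[CH:9]=[N:2][N:5]=[C:3](C)[C@@H]1[N+](=O)[O-]`, is a six-membered ring with two adjacent nitrogens. In it C3-N5 rises to a double bond, C9-N2 rises to a double bond, and N2-N5 drops to a single bond.

By reaction energy is meant the difference between the separate, relaxed molecules of the two sides; the energies are electronic, in the gas phase; the geometries come from B3LYP-D3(BJ)/def2-SVP and stay the same at both levels.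

At B3LYP-D3(BJ)/def2-SVP this step's reaction energy is -34.0 kcal/mol; at ωB97M-V/def2-TZVP it is -37.5 kcal/mol: the reaction energy shifts by -3.5 kcal/mol.

Within the class, over 538 counted steps, the same change of level shifts the reaction energy by -3.1 kcal/mol in the median, by -3.6 kcal/mol to -2.4 kcal/mol in eight of ten; among those counted, this step lies inside that span.

On a further step of the class, take 3.1 kcal/mol off the value at B3LYP-D3(BJ)/def2-SVP, and the result estimates that step's reaction energy at ωB97M-V/def2-TZVP, give or take 0.7 kcal/mol, as far as that span reaches from the median; such a margin covers the move from one level to the other and says nothing of the error left at the second.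

Worked on this step, -34.0 kcal/mol less 3.1 kcal/mol makes -37.1 kcal/mol, against -37.5 kcal/mol at ωB97M-V/def2-TZVP; the two values lie 0.4 kcal/mol apart, inside the margin.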